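Every bond stays in place on both sides of this step, the same atoms stay joined to the same neighbours, and the start and the end are drawn alike. The step, each time, is a biaryl-type turn through the plane. You can read each drawing outward from that axis: first name the ring on each end of the bond that turns, then find the atoms flanking it, then see what those atoms carry. All the geometries and energies in this answer have one origin. Behind both geometries and energies stands OrbMol v2 (a neural network potential). We can take the molecules in turn.

Begin with `C1[C@H](CN(S(=O)(=O)c2cc3c(cc2)cccc3)[C@@H]1[c:3]1[n:7]([c:1]([S:5]C)nn1)-[c:4]1[c:8]([F:2])c(F)cc([c:6]1F)F)S`, compound P. Here N7-C4 joins a triazole ring to a fluorinated benzene ring, and a pyrrolidine ring on the triazole carries a thiol group and, on its nitrogen, a naphthalene sulfonyl group. Of the four atoms beside the axis of compound P, C3 bears a branched alkyl carbon, C1 bears a sulfur substituent, C8 bears a fluorine and C6 bears a fluorine. In the flat form of compound P C1 lines up with C8, and C3 with C6.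

Next comes `[c:10]1([N+:12](=O)[O-])c(nc([n:11][c:13]1-[n:9]1[cH:15]cn[c:16]1[CH3:14])N[C@@H]1COC[C@@H]1C)C`, compound Q. Its bond N9-C13 joins an imidazole ring to a pyrimidine ring, and that pyrimidine also holds a methyl group and an amino link to an oxolane ring with a methyl group of its own. Next to the axis of compound Q, C15 bears a hydrogen, C16 bears a methyl group, N11 is bare and C10 bears a nitro group. In the flat form of compound Q C16 lines up with N11, and C15 with C10.

Last is `[c:22]1(-[c:21]2[c:23]([C:20](F)([F:24])F)ncn[cH:17]2)[n:19](c2c([n:18]1)ccc(n2)C#N)C1CC1`, compound R. Its bond C21-C22 joins a pyrimidine ring to the imidazole half of a fused pair of rings, and the pyridine half of that pair carries a nitrile group. Around C21-C22 of compound R, C23 bears a trifluoromethyl group, C17 bears a hydrogen, N19 bears a branched alkyl carbon and N18 is bare. In the flat form of compound R C23 lines up with N18, and C17 with N19.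

How do the barriers rank? Trace each turn first, with the angle in one hand and the tightest contact in the other. The twist of one ring against the other of compound P moves from about 65° through 3° at the transition state to about 65°. Where C1 of compound P passes C8, S5···F2 closes to 2.47 Å at the transition state. Before the turn the angle between the two ring planes of compound Q is about 40°, at the saddle point 1°, after the turn about 40°. The group joined through C10-N12 of compound Q turns as well. At the saddle point, where C16 of compound Q meets N11, H14···N11 is down to 2.60 Å. The twist about C21-C22 of compound R moves from about 65° through 7° in the transition structure to about 85°. C23-C20 of compound R turns as well on the way. On the edge where C23 of compound R faces N18, the closest contact at the saddle point is F24···N18 at 2.69 Å.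

Now we can turn to the energies. Barriers count from the starting form, as gas-phase electronic energy. Taking the drawings in their order, the calculation gives a climb of 29.1 kcal/mol to the saddle point for compound P and a 3.9 kcal/mol barrier for compound Q. The last drawing completes the set with a saddle point 8.9 kcal/mol above the start for compound R. A single starting conformer stands behind each barrier. The end of compound P lies at 0.0 kcal/mol against the start, which counts as level. A single way over the top was found for each molecule, and others may exist. The end minus the start of compound Q comes to 0.0 kcal/mol, and the two count as level. The potential imitates ωB97M-V with def2-TZVPD. The end of compound R lies at 0.5 kcal/mol against the start, which counts as level. From the lowest barrier to the highest the order is compound Q, compound R, compound P. Keep the whole of each drawing in view when you read that order. The molecules differ in more than the groups beside the axis.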